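`n1(-c2ccc(/[CH:5]=[CH:4]/C(C=C(SC)SC)=O)cc2)cnnc1.[CH:8]1[CH:3]=[CH:7]C[CH:2]=1`

The forecaster thought of the alkene C4-C5 as only moderately activated in this reaction: `n1(-c2ccc(/[CH:5]=[CH:4]/C(C=C(SC)SC)=O)cc2)cnnc1.[CH:8]1[CH:3]=[CH:7]C[CH:2]=1>>c1c([C@@H:5]2[C@H:4]([C@H:2]3C[C@@H:7]2[CH:3]=[CH:8]3)C(C=C(SC)SC)=O)ccc(-n2cnnc2)c1`. Read left to right, the step is a Diels-Alder reaction. The forecaster was given the structures, the changing bonds, the method and what was asked, and no number.

It reasoned that the carbonyl group would withdraw electron density and polarise the alkene, and that C5 would be the more electrophilic end. The forecaster argued that the bis(methylthio)vinyl group would donate strongly through sulfur into that same carbonyl. It concluded that this donation would weaken the carbonyl's pull on C4-C5 and raise the barrier above that of a simple vinyl ketone. The aryl group on C5 was thought to conjugate with the alkene, and the forecaster reasoned that part of this conjugation would be lost at the transition state. The forecaster judged that the triazolyl substituent would help only slightly. It assumed that cyclopentadiene would be a very reactive, pre-organised diene. From these points it expected a barrier above that of a simple enone.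

For the two new bonds, the forecaster reasoned that polarisation by the carbonyl would favour earlier bond formation at C5, and that C5-C7 should be the shorter of the pair. It thought that the aryl group at C5 and the weakened acceptor would both reduce this difference. It pictured a mildly asynchronous transition state.

The drawn structures fix the bonds in question. The substrate carries the aryl group on C5 and the carbonyl group on C4. C5-C7 and C4-C2 form between the two reactants; C4-C5, C7-C3 and C8-C2 drop to single bonds, and C3-C8 rises to a double bond.

The origin of both geometries and energies is the neural network potential OrbMol v2. The potential stands in for ωB97M-V with def2-TZVPD. Energies and geometries both include a correction from a small network trained on similar steps at the potential's target DFT level. The zero is the isolated molecules, with gas-phase electronic energy. The step as drawn carries a -27.4 kcal/mol reaction energy between the separate, relaxed molecules of the two sides. How high is the barrier for this step? The calculation yields a barrier of 11.5 kcal/mol. The blind guess of 15.0 kcal/mol for the barrier turned out 3.5 kcal/mol too high. The barrier is that of a single starting conformer.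

The product supplies the reference for the two new bonds, with C5-C7 measuring 1.57 Å at the path's product end and C4-C2 measuring 1.57 Å at the product end. The charges and the Wiberg bond orders come from GFN2-xTB. For the two new bonds, the saddle point has a bond order of 0.33 for C5-C7 at the saddle point and a bond order of 0.30 for C4-C2. The alkene bond of the substrate carries a bond order of 1.42 for C4-C5. The diene unit carries a bond order of 1.44 for C7-C3, a bond order of 1.41 for C3-C8 and a bond order of 1.46 for C8-C2.

Turning to the distances between the reacting carbons, the optimised structure shows C5-C7 of length 2.17 Å in the transition state. The forecast of 2.17 Å for C5-C7 was right to the printed digit. The partner bond shows C4-C2 measuring 2.24 Å at the transition state. The forecast of 2.32 Å for C4-C2 was 0.08 Å too long. The carbonyl group on the alkene lies away from the diene (exo), and the other approach is not told here.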